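Look at the atoms that react, class, in the step as drawn: `[cH:6]1[cH:9][cH:5][n:3][n:10][cH:11]1.CC[C:2](C)=[CH2:4]>>CC[C@:2]1(C)[C@H:11]2[CH:6]=[CH:9][C@H:5]([N:3]=[N:10]2)[CH2:4]1`. On the left you have a ring of six atoms with two neighbouring nitrogens, N3 and N10. C5 and C11 each carry one hydrogen, and each has a ring nitrogen beside it: C5 sits next to N3, C11 next to N10. Now the alkene. C2 carries a methyl group and an ethyl group, and C4 is a methylene end.

What changes? Read the product. C5-C4 is a new bond and C11-C2 is a new bond, so two bonds form and the alkene bridges the ring. C4-C2 drops to a single bond. N3-N10 rises to a double bond, and so does C6-C9.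

The step drawn here, read from left to right, is a Diels-Alder reaction of an azine with an alkene.

So how high is the climb to the saddle point? And is that one number? Does it move when you change the kind of energy, or the level of theory? Let us fix a convention and then walk through it. Here, energies are given in electronic energy at ωB97M-V/def2-TZVP//B3LYP-D3(BJ)/def2-SVP in the gas phase, unless something else is named, and a barrier is counted from the separated molecules.

On that footing, the step has a barrier of 27.4 kcal/mol in electronic energy above the separated molecules at ωB97M-V/def2-TZVP//B3LYP-D3(BJ)/def2-SVP in the gas phase.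

What happens once vibrations enter? The step then has a barrier of 28.8 kcal/mol in electronic energy with zero-point energy above the separated molecules at ωB97M-V/def2-TZVP//B3LYP-D3(BJ)/def2-SVP in the gas phase. And the next kind of energy? You get a barrier of 28.0 kcal/mol in enthalpy above the separated molecules at ωB97M-V/def2-TZVP//B3LYP-D3(BJ)/def2-SVP in the gas phase. Move on to free energy, and you read a barrier of 42.0 kcal/mol in free energy (harmonic, 1 atm) above the separated molecules at ωB97M-V/def2-TZVP//B3LYP-D3(BJ)/def2-SVP in the gas phase. Change the treatment of the low modes, and you have a barrier of 42.1 kcal/mol in free energy (low modes after Grimme, 1 atm) above the separated molecules at ωB97M-V/def2-TZVP//B3LYP-D3(BJ)/def2-SVP in the gas phase.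

One choice remains. A standard state is the fixed reference concentration at which each dissolved species is taken to stand when its free energy is quoted. Switch to that reference, and you have a barrier of 40.1 kcal/mol in free energy (harmonic, 1 M) above the separated molecules at ωB97M-V/def2-TZVP//B3LYP-D3(BJ)/def2-SVP in the gas phase. Its partner, with the other treatment of the low modes, is a barrier of 40.2 kcal/mol in free energy (low modes after Grimme, 1 M) above the separated molecules at ωB97M-V/def2-TZVP//B3LYP-D3(BJ)/def2-SVP in the gas phase.

Now hold the geometries still and turn to the level of theory. Side by side, the barrier in electronic energy above the separated molecules in the gas phase, always with the saddle point and the minima on both sides as optimised at B3LYP-D3(BJ)/def2-SVP, comes to 24.1 kcal/mol at B3LYP-D3(BJ)/def2-SVP, 20.5 kcal/mol at PBE0-D3(BJ)/def2-SVP, 30.0 kcal/mol at ωB97X-D/def2-TZVP and 27.4 kcal/mol at ωB97M-V/def2-TZVP. How far does each level move from the one that gave the geometry? For the first, set against B3LYP-D3(BJ)/def2-SVP, PBE0-D3(BJ)/def2-SVP//B3LYP-D3(BJ)/def2-SVP lowers the barrier, counted from the separated molecules, by 3.6 kcal/mol, both in electronic energy in the gas phase. For the second, set against B3LYP-D3(BJ)/def2-SVP, ωB97X-D/def2-TZVP//B3LYP-D3(BJ)/def2-SVP raises the barrier, counted from the separated molecules, by 5.9 kcal/mol, both in electronic energy in the gas phase.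

Where does the step lead? The path has a reaction energy in electronic energy between the minima at the two ends of the path at B3LYP-D3(BJ)/def2-SVP in the gas phase that comes to 0.0 kcal/mol. The step has a reaction energy in electronic energy between the minima at the two ends of the path at ωB97M-V/def2-TZVP//B3LYP-D3(BJ)/def2-SVP in the gas phase that comes to -6.4 kcal/mol.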